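Trust nothing yet but the drawing: `C#[CH:3].C=[C:4](C)[NH:1]N>>C=[CH:4]C.C#[C:3][NH:1]N`. On the left, C3 is a terminal alkyne carbon and carries H3. C4 is an alkene carbon with a methyl group and a methylene end, and it holds N1. That nitrogen carries one hydrogen and a terminal amino group. C4-H3 forms and N1-C3 forms; C3-H3 breaks and N1-C4 breaks. At the transition state the reacting atoms form a ring of four atoms.

From the structures one would expect N1 to push electron density into the double bond; the forecaster mistook C4 for the carbon that this makes basic, which is really the methylene end, and so expected C4 to accept H3 much like a proton. The forecaster reasoned that N1-C4 would weaken as C4 took up H3. It reasoned that N1-C3 would close only once C3 had built up carbanion-like character. N1-C4 should therefore loosen earlier than N1-C3 would be established. The forecaster judged the exchange a roughly balanced swap of bonds, so the transition state should sit near the middle of the path. The forecaster expected one stage for the whole exchange. An uncatalyzed four-center exchange at carbon should have a barrier in the usual range for its kind.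

A sceptic wants the terms fixed before any number. Barriers are counted from the complex of the two partners; unless something else is named they are given in electronic energy, in the gas phase, at B3LYP-D3(BJ)/def2-SVP. Bond orders are Wiberg bond orders in the IAO basis.

Where do N1, C3 and H3 stand on the climb? 25% into the stretch of the path in which the bonds change, the electronic energy at B3LYP-D3(BJ)/def2-SVP in the gas phase stands at 27.8 kcal/mol above the complex of the two partners; C4-H3 is 2.64 Å long (bond order 0.00), N1-C3 is 1.67 Å long (0.67), C3-H3 is 1.10 Å long (0.92), N1-C4 is 1.45 Å long (0.98).

Does N1-C3 wait for H3 to leave C3? Along the path N1-C3 changes before C3-H3. What of the two bonds at H3, C3-H3 and C4-H3? Along the path C3-H3 and C4-H3 change together. Which of the two bonds at N1 changes sooner? The blind forecast that N1-C4 would change before N1-C3 along the path does not hold: along the path N1-C4 lags behind N1-C3. Check the positions: N1-C3 reaches half of its change at 16% of the stretch of the path in which the bonds change, and N1-C4 reaches half of its change at 84% of that stretch.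

How many stages does the path run through? The blind forecast that the path would run in one stage does not hold: the path runs in two stages through a single transition state, with no minimum between them.

Where does the transition state lie? The transition state lies at 72% of the stretch of the path in which the bonds change. And how do the four bonds stand on average? The blind forecast that the transition state would be central holds: the four forming and breaking bonds have made 58% of their change in bond order at the transition state, on average: by that measure (under 40% early, over 60% late) it is central; where it lies on the way, in per cent of the stretch, is another measure.

How does H3 stand there between C3 and C4? 72% into the stretch of the path in which the bonds change, the electronic energy at B3LYP-D3(BJ)/def2-SVP in the gas phase stands at 90.8 kcal/mol above the complex of the two partners; C4-H3 is 1.31 Å long (bond order 0.56), N1-C3 is 1.49 Å long (0.89), C3-H3 is 1.67 Å long (0.24), N1-C4 is 1.56 Å long (0.80). At 72% of that stretch the path is not yet at its end: the energy there lies 88.2 kcal/mol above the minimum at the product end of the path. The calculation gives a reaction energy in electronic energy between the minima at the two ends of the path at B3LYP-D3(BJ)/def2-SVP in the gas phase that comes to 2.6 kcal/mol.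

How high is the barrier? One answer is a barrier of 99.1 kcal/mol in electronic energy above the complex of the two partners at ωB97M-V/def2-TZVP//B3LYP-D3(BJ)/def2-SVP in the gas phase. The path's own answer is a barrier of 90.8 kcal/mol in electronic energy above the complex of the two partners at B3LYP-D3(BJ)/def2-SVP in the gas phase. The blind forecast of 62.0 kcal/mol for the barrier in electronic energy above the complex of the two partners at B3LYP-D3(BJ)/def2-SVP in the gas phase came out 28.8 kcal/mol too low.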